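Question: for the addition of `[CH2:9]=[N+:2](C)[N-:5]C(C)=O` to `[CH2:6]=[C:8](C)C(C)=O` that gives `CC(=O)N1C[C@](C)(C(C)=O)CN1C`, how high is the barrier, how long are the two new bonds at the saddle point, and where on the path does the saddle point lie?

The forecaster pictured a ring closure in which both new bonds would form in a single event, though not necessarily to the same extent. It reasoned that N5 should be the nucleophilic end of its molecule. It reasoned likewise that C6 should be the electrophilic end of the other molecule, since the forecaster thought of it as the position that conjugate addition would seek. The forecaster concluded that the distance between N5 and C6 should therefore be the more contracted of the two at the saddle point. For the other contact the forecaster argued that C8 would become a quaternary carbon, bearing a methyl group and an acetyl group, and that making such a centre should be costly. It inferred that the distance between C9 and C8 should stay clearly the longer one. On the energy, the forecaster reasoned that the freedom of motion given up on the way from the complex should place the barrier at a middling height. On the position, the forecaster thought that trading pi bonds for sigma bonds should release much energy and that this might pull the saddle point forward, yet its final guess was a central one.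

Now the structures themselves. As drawn, C9-C8 forms and N5-C6 forms, and a five-membered ring with two adjacent nitrogen atoms results. For the names used below, partner A is `[CH2:9]=[N+:2](C)[N-:5]C(C)=O`, which bears N2, N5 and C9, and partner B is `[CH2:6]=[C:8](C)C(C)=O`, which bears C6 and C8. The transition state that was located is the exo one, with the enone s-trans. In the calculation the path runs in one stage, and the saddle point carries a single imaginary frequency of 309i cm-1.

The geometry comes next, one bond at a time. The optimised saddle point has C9-C8 at 2.35 Å at the transition state. The forecast of 2.45 Å for C9-C8 is 0.10 Å longer than the calculated value and counts as a hit. The nitrogen-carbon contact appears as N5-C6 at 2.11 Å. On that distance, the forecast of 2.08 Å for N5-C6 is 0.03 Å shorter than the calculated value and counts as a hit. For reference, the ring once closed shows C9-C8 at 1.57 Å at the product end of the path and N5-C6 at 1.46 Å.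

The barrier is the second part of the question, and a convention is needed for it: barriers are counted from the complex of the two partners; unless something else is named they are given in free energy (harmonic, 1 M), in the gas phase, at ωB97M-V/def2-TZVP//B3LYP-D3(BJ)/def2-SVP. A split of the electronic energy is available, in which the 13.3 kcal/mol of electronic energy to distort partner A, the 7.8 kcal/mol of electronic energy to distort partner B and the electronic interaction energy of -17.1 kcal/mol between them add up to the barrier of 4.0 kcal/mol in electronic energy above the separated molecules at B3LYP-D3(BJ)/def2-SVP in the gas phase. The quantity asked for is a barrier in free energy (harmonic, 1 M) above the complex of the two partners at ωB97M-V/def2-TZVP//B3LYP-D3(BJ)/def2-SVP in the gas phase that comes to 16.4 kcal/mol. As to the height, the blind forecast of 20.0 kcal/mol for the barrier in free energy (harmonic, 1 M) above the complex of the two partners at ωB97M-V/def2-TZVP//B3LYP-D3(BJ)/def2-SVP in the gas phase lies 3.6 kcal/mol over the calculated value. The ring closure ends with a reaction energy of -30.3 kcal/mol in free energy (harmonic, 1 M) between the minima at the two ends of the path at ωB97M-V/def2-TZVP//B3LYP-D3(BJ)/def2-SVP in the gas phase.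

The last part of the question concerns how much of the bonding change is in place at the saddle point. A word on definitions: the charges are IAO charges and the bond orders are of Wiberg's kind, in the IAO basis, at B3LYP-D3(BJ)/def2-SVP. By that count, C9-C8 stands at 30% of its change in bond order at the transition state, and N5-C6 stands at 38% of its change in bond order. Over both bonds, on average the two forming bonds stand at 34% of their change in bond order. The other two bonds that change show a bond order of 1.44 for C9-N2 and a bond order of 1.46 for C8-C6. Regarding the position on the path, the blind forecast that the transition state would be central does not hold: this is an early transition state.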